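Note to self, straight from the drawing: trimethylsilyl on nitrogen, a carbonyl right next to it, trifluoromethyl one carbon further along the ring, `C[Si:9](C)(C)[N:2]1CC[C@@H](C(F)(F)F)[C:7]1=[O:6]>>C[Si:9](C)(C)[O:6][C:7]1=[N:2]CC[C@H]1C(F)(F)F`. The step drawn here, read from left to right, is a 1,3-shift of a silyl group from nitrogen to oxygen.

The reactant is a five-membered lactam. N2 and C7 are neighbours in that ring, and the remaining ring atoms are two methylene carbons and one methine carbon. N2 carries three bonds, to Si9, to C7 and to a ring methylene carbon, and it has no hydrogen. Si9 bears three methyl groups besides N2. C7 has three neighbours as well: N2, O6 and the methine carbon, which bears the trifluoromethyl group and one hydrogen. O6 is bonded to C7 alone, through the carbonyl double bond. Nothing in the drawing carries a formal charge, on either side of the arrow.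

Now the changes, atom by atom. Si9-O6 forms and Si9-N2 breaks. N2-C7 rises to a double bond, and C7-O6 drops to a single bond. The three methyl groups stay on Si9 throughout.

The product is a cyclic silyl imidate. The ring stays five-membered and now contains a carbon-nitrogen double bond. In the product O6 links C7 to the trimethylsilyl group, and N2 is bonded to ring atoms alone. The methine carbon is a stereocentre next to C7, and as drawn it keeps its trifluoromethyl group, its hydrogen and its configuration.

Electronic energies in the gas phase, barriers from the reactant at its lowest located minimum; both levels on geometries from B3LYP-D3(BJ)/def2-SVP. At M06-2X/def2-TZVP this step's barrier is 27.1 kcal/mol, at ωB97M-V/def2-TZVP 25.1 kcal/mol: a move by -2.0 kcal/mol. Among the 92 steps of its class computed alike the median move is -1.3 kcal/mol; between -1.7 kcal/mol and -0.8 kcal/mol lie eight of ten: this step lies under the lower end of that span. In eight of ten or more of these steps the class's median, added to the barrier at M06-2X/def2-TZVP, gave the barrier at ωB97M-V/def2-TZVP to within 0.5 kcal/mol: on a next step of the class computed alike allow for that much. On this step itself 27.1 kcal/mol with the median added gives 25.8 kcal/mol, 0.7 kcal/mol from the 25.1 kcal/mol at ωB97M-V/def2-TZVP: outside that allowance; taken as it is, the barrier at M06-2X/def2-TZVP misses that at ωB97M-V/def2-TZVP by 2.0 kcal/mol; this step is one of the 92 steps counted.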